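`C[CH2:8]C(O)[N:6]=[O:9]`

Two bonds have to be made, C8-N6 and N6-H8, and one bond, C8-H8, breaks. That is what the drawn structures of `C[CH2:8]C(O)[N:6]=[O:9]>>C[C@@H:8]1[C@H](O)[N@H+:6]1[O-:9]` require.

What does the starting molecule look like? In `C[CH2:8]C(O)[N:6]=[O:9]` the nitroso nitrogen N6 is doubly bonded to O9 and sits on the carbon that bears the hydroxyl group. C8 is the methylene carbon next to that carbon, and H8 is one of its hydrogens.

What is made? In `C[C@@H:8]1[C@H](O)[N@H+:6]1[O-:9]` the atoms C8 and N6 are joined, so a three-membered ring of two carbons and one nitrogen closes. N6 now carries the former H8 and a formal positive charge, and O9 carries a formal negative charge. The bond N6-O9 drops to a single bond.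

How are the reacting atoms arranged at the saddle point? Three of the four named atoms form a ring there, and a bond that changes lies outside that ring.

Where do the structures come from? The saddle point and the minima on both sides of it were optimised at B3LYP-D3(BJ)/def2-SVP. The two further levels are single points on those geometries.

How are the energies to be read? The convention comes before any of them: what follows is electronic energy at B3LYP-D3(BJ)/def2-SVP in the gas phase wherever nothing else is named, with each barrier counted from the minimum at the reactant end of the path.

What does the dispersion term do to the barrier of this step? According to the calculation, at B3LYP-D3(BJ)/def2-SVP, in electronic energy, the D3(BJ) dispersion term moves the barrier, counted from the minimum at the reactant end of the path, by 0.1 kcal/mol, which counts as about the same.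

What happens on going to the remaining level? Here the computed result is that, in electronic energy in the gas phase, the change from B3LYP-D3(BJ)/def2-SVP to M06-2X/def2-TZVP//B3LYP-D3(BJ)/def2-SVP raises the barrier, counted from the minimum at the reactant end of the path, by 6.8 kcal/mol.

How high is the barrier itself, level by level? For this hydrogen shift with ring closure, on the geometries optimised at B3LYP-D3(BJ)/def2-SVP, the saddle point's and those of the minima on both sides, the barrier in electronic energy above the minimum at the reactant end of the path in the gas phase comes to 44.5 kcal/mol at B3LYP-D3(BJ)/def2-SVP, 44.6 kcal/mol at B3LYP/def2-SVP and 51.3 kcal/mol at M06-2X/def2-TZVP.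

How does the product minimum lie relative to the reactant minimum? At the geometry's own level the step has a reaction energy in electronic energy between the minima at the two ends of the path at B3LYP-D3(BJ)/def2-SVP in the gas phase that comes to 31.5 kcal/mol. With the dispersion term left out the calculation finds a reaction energy in electronic energy between the minima at the two ends of the path at B3LYP/def2-SVP//B3LYP-D3(BJ)/def2-SVP in the gas phase that comes to 31.4 kcal/mol. The remaining single points yield a reaction energy in electronic energy between the minima at the two ends of the path at M06-2X/def2-TZVP//B3LYP-D3(BJ)/def2-SVP in the gas phase that comes to 25.7 kcal/mol.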